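I write the step down as drawn. `C(CCOc1ccc(cc1)-c1ccc(cc1)C#N)[N:4]1CCNCCC1.C[CH2:5][Br:3]>>C[CH2:5][N@@+:4]1(CCCOc2ccc(-c3ccc(C#N)cc3)cc2)CCCNCC1.[Br-:3]` N4 sits in a ring and carries three carbons: two ring carbons and the end of a propyl chain. That chain ends at an oxygen on one benzene ring, and the second benzene ring carries the cyano group. The ring around the amine has seven atoms and a second nitrogen, which bears a hydrogen. C5 is a methylene carbon, and it bears a methyl group and Br3. In the product N4 carries four carbons and a formal positive charge, and Br3 stands alone as bromide. The new bond N4-C5 forms. C5-Br3 breaks. The step is a substitution of halide by a tertiary amine.

How high is the barrier of this step? Which kind of energy do I quote for it? From which zero do I count it? I fix my convention now: the scale is gas-phase electronic energy, from the separate molecules, except where stated. Structures and energies were taken from OrbMol v2, a neural network potential.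

I begin with the bare electronic energy. The saddle point carries a barrier of 23.9 kcal/mol in electronic energy above the separated molecules. Next I turn to free energy. The treatment of low modes after Grimme places the entropy of each vibration between that of a harmonic oscillator and that of a free rotor, the softer the vibration the closer to the rotor, while zero-point energy and enthalpy stay harmonic. Free energy (298 K, 1 atm, low modes after Grimme) in place of electronic energy raises the barrier counted from the separated molecules by 14.3 kcal/mol. I now write down a barrier of 38.2 kcal/mol in free energy above the isolated molecules. The path was traced from a single initial conformer.

Now the zero. Two partners give me two candidates: the molecules apart, or the pair they form. For the pair I get a barrier of 27.9 kcal/mol in electronic energy above the complex of both partners. Counting from the complex of the two partners instead of the separate molecules adds 4.0 kcal/mol to the electronic barrier. In free energy the pair gives a barrier of 29.9 kcal/mol in free energy above the complex of the two partners. The potential approximates ωB97M-V/def2-TZVPD.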